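The question: which bonds are made and broken in the step `C[C@@:1]1(CC#N)[CH:4]=[CH:9][C:5]1=O>>C/[C:1](CC#N)=[CH:4]/[CH:9]=[C:5]=O`, and what is its barrier? The step drawn here, read from left to right, is an electrocyclic ring opening of a cyclobutenone to a vinylketene. C1-C5 breaks, and this is the one bond that is cut. C4-C9 drops to a single bond, while C1-C4 rises to a double bond and C5-C9 rises to a double bond. The reactant is a four-membered ring of C1, C4, C9 and C5, with a ketone carbonyl at C5. C1 is a stereocentre bearing a methyl group and a cyanomethyl group, and C4 and C9 each bear one hydrogen. The product is an open chain in which C5 is the central carbon of the ketene, double-bonded to C9 and to oxygen. Its C1-C4 double bond is drawn with the methyl group trans to C9. The geometries are those optimised in the gas phase, and a solvent model enters by single-point energies on them; as its zero a barrier has the reactant at its lowest located minimum; the level is B3LYP-D3(BJ)/def2-SVP throughout, and the kind of energy is electronic. For this step the calculation gives a barrier of 28.1 kcal/mol in the gas phase and of 29.3 kcal/mol in a conductor-like polarizable continuum model of acetonitrile: the change of medium shifts the barrier by +1.2 kcal/mol. Taking the 919 counted steps of the class together, eight of ten shifts lie from +0.4 kcal/mol to +2.1 kcal/mol, around a median of +1.4 kcal/mol; this step belongs to those counted and lies within that span. Should a further step of the class come up, to get the barrier in the conductor-like model of acetonitrile, add 1.4 kcal/mol to the one in the gas phase; the margin on that is 1.0 kcal/mol (so far does the span reach from its median); the margin speaks of the shift alone and leaves open whether the continuum model is right; the margin of this class is larger than half of its median shift (1.0 kcal/mol against 1.4 kcal/mol): in eight of ten counted steps the barrier shifts the same way, by +0.4 kcal/mol at one end and +2.1 kcal/mol at the other. Carried out on this step, the rule gives 28.1 kcal/mol plus 1.4 kcal/mol, that is 29.5 kcal/mol; the calculation in the conductor-like model of acetonitrile gives 29.3 kcal/mol, a distance of 0.2 kcal/mol, inside the margin; the barrier in the gas phase, left as it is, lies 1.2 kcal/mol from the value computed in the conductor-like model of acetonitrile.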